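`C[c:8]1[c:1](C)[c:2](C)[nH][c:6]1O`

The bonds to sort out: C6-C2 forms, and that is the only new bond drawn. Let me check it against the structures. I start from `C[c:8]1[c:1](C)[c:2](C)[nH][c:6]1O`, a five-membered ring with one nitrogen. C2 carries a methyl group and is joined to the nitrogen. C6 carries the hydroxyl group and is joined to the same nitrogen. So C2 and C6 are the two ring carbons on either side of the nitrogen, and a bond between them cuts the ring across.

What comes out of that? The product is `C[C:8]1=[C:1](C)[C:2]2(C)N[C:6]12O`. The nitrogen, C2 and C6 now make a three-membered ring. C2, C1, C8 and C6 make a four-membered ring. The two rings share the new bond. In the four-membered ring C6-C8 drops to a single bond. C8-C1 rises to a double bond. C2-C1 drops to a single bond. One double bond is left in the drawing, between two carbons that each carry a methyl group. Committed: this is a ring closure across the ring, nothing leaves, nothing migrates.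

At the saddle point the reacting atoms C2 and C6 form a ring of three atoms with the bridging nitrogen. The geometries of the saddle point and of the minima on both sides come from B3LYP-D3(BJ)/def2-SVP. The other levels are single points on those geometries.

Now my questions. How high is the climb to this saddle point? How much does the number move when the level changes? Which way does it move?

I fix the convention before any energy: barriers are counted from the minimum at the reactant end of the path; unless something else is named they are given in electronic energy, in the gas phase, at B3LYP-D3(BJ)/def2-SVP.

The shift comes before the absolute values. For the last level in my order, the calculation gives that going from B3LYP-D3(BJ)/def2-SVP to ωB97M-V/def2-TZVP//B3LYP-D3(BJ)/def2-SVP, in electronic energy in the gas phase, lowers the barrier, counted from the minimum at the reactant end of the path, by 2.8 kcal/mol.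

Next the barriers themselves, level by level, in the same order. The calculation gives that with the saddle point and the minima on both sides kept as optimised at B3LYP-D3(BJ)/def2-SVP, the barrier in electronic energy above the minimum at the reactant end of the path in the gas phase comes to 99.4 kcal/mol at B3LYP-D3(BJ)/def2-SVP, 98.3 kcal/mol at M06-2X/def2-TZVP and 96.6 kcal/mol at ωB97M-V/def2-TZVP.

The other end of the path gets its own look. How does the bicyclic product stand against the reactant? At the geometry's own level the calculation gives a reaction energy of 73.3 kcal/mol in electronic energy between the minima at the two ends of the path at B3LYP-D3(BJ)/def2-SVP in the gas phase. At the next level it gives a reaction energy of 67.6 kcal/mol in electronic energy between the minima at the two ends of the path at M06-2X/def2-TZVP//B3LYP-D3(BJ)/def2-SVP in the gas phase. At the third level it gives a reaction energy of 66.1 kcal/mol in electronic energy between the minima at the two ends of the path at ωB97M-V/def2-TZVP//B3LYP-D3(BJ)/def2-SVP in the gas phase.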